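Start with what you can read off the structures as drawn: `COC(=O)[C@@:2]12C[C@@H](c3ccco3)[C@@H:4]([CH:5]=[CH:6]1)[O:7][C:3]2=O>>COC(=O)[C:2]1=[CH:6][CH:5]=[CH:4][C@H](c2ccco2)C1.O=[C:3]=[O:7]`. The step drawn here, read from left to right, is a retro-Diels-Alder loss of carbon dioxide from the bicyclic adduct of a 2-pyrone and an alkene. What sits at the reacting atoms? C2 carries the methyl ester group, and its other three bonds run to C3, to C6 and to a methylene carbon. C4 carries a hydrogen and is bonded to O7, to C5 and to a ring carbon that holds a furan ring. That ring carbon is joined to the methylene carbon. C3 is a carbonyl carbon, and O7 ties it to C4.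

How many molecules do you see on the left? One, a bicycle with C2 and C4 as its bridgeheads. Three bridges of two atoms each connect them: C3 with O7, C6 with C5, and the methylene carbon with the carbon that holds the furan ring. The C5-C6 bridge has a double bond.

And on the right? Two molecules stand there. One is a six-membered carbocycle, and the other is carbon dioxide.

Which bonds are gone? C2-C3 breaks and C4-O7 breaks. C3 leaves with O7 and with its carbonyl oxygen, and O7-C3 rises to a double bond. What is new in the ring? C2-C6 rises to a double bond, and C5-C4 rises to a double bond. Between them, C6-C5 drops to a single bond. Reaction energies are differences between the separate, relaxed molecules of the two sides; the comparison is of electronic energies in the gas phase; only the level of the energy changes: the geometries are those of B3LYP-D3(BJ)/def2-SVP. For this step the calculation gives a reaction energy of -8.6 kcal/mol at B3LYP-D3(BJ)/def2-SVP and of -6.6 kcal/mol at ωB97M-V/def2-TZVP; the shift is +2.0 kcal/mol. Within the class, over 384 counted steps, shifts run from +0.7 kcal/mol to +2.7 kcal/mol in eight cases of ten, with a median of +1.5 kcal/mol; this step is among those counted and lies inside that span. Given a further step of the class, the estimate of the reaction energy at ωB97M-V/def2-TZVP is the value at B3LYP-D3(BJ)/def2-SVP plus 1.5 kcal/mol, allowing 1.2 kcal/mol, that span's farthest reach from its median; what the margin covers is the shift's spread among the counted steps, not the error of either level. Applied to this step, the rule turns -8.6 kcal/mol into -7.1 kcal/mol (plus 1.5 kcal/mol); the calculation at ωB97M-V/def2-TZVP has -6.6 kcal/mol; 0.5 kcal/mol apart, inside the margin.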